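What do the drawn structures tell before any energy is asked for? The reactant `CO/[CH:3]=[CH:9]/[CH2:4][O:6][CH:2]=[CH2:1]` carries a methoxy group on C3, which is doubly bonded to C9. C9 is joined to the methylene carbon C4, and C4 hangs on the ether oxygen O6. On the other side of O6 stands a vinyl group, C2 with its terminal methylene C1. The product `CO[C@H:3]([CH2:1][CH:2]=[O:6])[CH:9]=[CH2:4]` keeps the methoxy group on C3, now a stereocentre, and shows an aldehyde at C2 and a terminal alkene at C4.

Which bonds must change to get from one to the other? C1-C3 forms and O6-C4 breaks. C2-O6 rises to a double bond, and so does C4-C9. C1-C2 drops to a single bond, and so does C9-C3. At the saddle point the reacting atoms form a ring of six atoms, in the boat shape.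

How high is the barrier, and how far does the number depend on the level that is asked? A convention has to come in front of any answer: the level is B3LYP-D3(BJ)/def2-SVP in the gas phase and the energies are given in electronic energy, unless something else is named; a barrier is counted from the reactant at its lowest located minimum. On its own geometries the calculation finds a barrier in electronic energy above the reactant at its lowest located minimum at B3LYP-D3(BJ)/def2-SVP in the gas phase that comes to 30.2 kcal/mol. For the reaction as a whole it gives a reaction energy of -11.0 kcal/mol in electronic energy between the separate, relaxed molecules of the two sides at B3LYP-D3(BJ)/def2-SVP in the gas phase.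

What remains of these values once other levels are put as single points on the same set of optimised structures? Take away the dispersion term and keep the basis set: the step then has a barrier in electronic energy above the reactant at its lowest located minimum at B3LYP/def2-SVP//B3LYP-D3(BJ)/def2-SVP in the gas phase that comes to 33.0 kcal/mol. As for the shift, set against B3LYP-D3(BJ)/def2-SVP, B3LYP/def2-SVP//B3LYP-D3(BJ)/def2-SVP raises the barrier, counted from the reactant at its lowest located minimum, by 2.8 kcal/mol, both in electronic energy in the gas phase. The accompanying single points yield a reaction energy of -9.8 kcal/mol in electronic energy between the separate, relaxed molecules of the two sides at B3LYP/def2-SVP//B3LYP-D3(BJ)/def2-SVP in the gas phase.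

What does the other basis set do with the dispersion term kept? The answer is a barrier in electronic energy above the reactant at its lowest located minimum at B3LYP-D3(BJ)/def2-TZVP//B3LYP-D3(BJ)/def2-SVP in the gas phase that comes to 28.5 kcal/mol. Here set against B3LYP-D3(BJ)/def2-SVP, B3LYP-D3(BJ)/def2-TZVP//B3LYP-D3(BJ)/def2-SVP lowers the barrier, counted from the reactant at its lowest located minimum, by 1.7 kcal/mol, both in electronic energy in the gas phase.

And with that basis set under another name? One such level returns a barrier in electronic energy above the reactant at its lowest located minimum at PBE0-D3(BJ)/def2-TZVP//B3LYP-D3(BJ)/def2-SVP in the gas phase that comes to 32.9 kcal/mol. In this case set against B3LYP-D3(BJ)/def2-SVP, PBE0-D3(BJ)/def2-TZVP//B3LYP-D3(BJ)/def2-SVP raises the barrier, counted from the reactant at its lowest located minimum, by 2.6 kcal/mol, both in electronic energy in the gas phase. One level is still to be asked, and it reports a barrier in electronic energy above the reactant at its lowest located minimum at ωB97X-D/def2-TZVP//B3LYP-D3(BJ)/def2-SVP in the gas phase that comes to 36.3 kcal/mol. For this level, set against B3LYP-D3(BJ)/def2-SVP, ωB97X-D/def2-TZVP//B3LYP-D3(BJ)/def2-SVP raises the barrier, counted from the reactant at its lowest located minimum, by 6.1 kcal/mol, both in electronic energy in the gas phase.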